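The bonds to make and break, each named by its atom labels, can be read from this drawing: `CC(C)Oc1ccc[c:5](-[c:2]2[n:6][o:1][c:7](=O)[o:8]2)c1>>CC(C)Oc1ccc[c:5]([N:6]=[C:2]=[O:8])c1.O=[C:7]=[O:1]`. As drawn, from left to right, this step is a loss of carbon dioxide from a dioxazolone to an isocyanate (the Lossen type). C5-N6 is the one new bond, while C5-C2, N6-O1 and C7-O8 are the three that break.

The left side is one molecule, a benzene ring with two groups meta to each other: an isopropoxy group and a dioxazolone. The dioxazolone is a five-membered ring of one nitrogen, two oxygens and two carbons. Its atoms run C2, N6, O1, C7, O8 and back to C2, and C7 also carries a carbonyl oxygen outside the ring. C5 is the benzene carbon that holds the dioxazolone, and it has no hydrogen; C2 is its partner in the ring.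

The right side has two molecules. One is the aryl isocyanate, a chain that runs from the benzene carbon C5 to N6, then to C2, and stops at O8. The other is carbon dioxide, made of C7, O1 and the carbonyl oxygen of the dioxazolone.

C5 passes from C2 to N6. On the product side, N6 has C5 and C2 as its neighbours, whereas on the reactant side it has C2 and O1. C2 has N6 and O8 as its two neighbours in the isocyanate. C2-O8 rises to a double bond. O1-C7 rises to a double bond as well, and O1 is now a terminal oxygen on C7.

A reaction energy is the difference between the separate, relaxed molecules of the two sides; both levels are run on one set of geometries, from B3LYP-D3(BJ)/def2-SVP; the comparison is of electronic energies in the gas phase. At M06-2X/def2-TZVP this step's reaction energy is -38.9 kcal/mol; at ωB97M-V/def2-TZVP it is -37.4 kcal/mol; that is a shift of +1.5 kcal/mol. Over 256 counted steps of this class, the shift has its median at +1.6 kcal/mol; +1.4 kcal/mol to +1.9 kcal/mol holds eight of ten; among those counted, this step lies inside that span. Given a further step of the class, its reaction energy at M06-2X/def2-TZVP plus 1.6 kcal/mol stands for the one at ωB97M-V/def2-TZVP, with a margin of 0.3 kcal/mol, that span's farthest reach from its median; what the margin covers is the shift's spread among the counted steps, not the error of either level. Applied to this step, the rule turns -38.9 kcal/mol into -37.3 kcal/mol (plus 1.6 kcal/mol); at ωB97M-V/def2-TZVP the calculation gives -37.4 kcal/mol, a gap of 0.1 kcal/mol, inside the margin.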